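I start from the drawing: `C[Si](C)(C)O[C@H:7]1[CH2:3][CH:2]=[N:4]1>>C[Si](C)(C)O/[CH:7]=[N:4]/[CH:2]=[CH2:3]`. C3-C7 breaks. C3-C2 rises to a double bond. N4-C7 rises to a double bond. C2-N4 drops to a single bond. Every bond on my list joins atoms that are already bonded in the reactant. The four-membered ring of the reactant is gone in the product, which is an open chain. The trimethylsilyloxy group stands on C7 and stays there. The step drawn here, read from left to right, is a four-electron ring opening of a 1-azetine.

Now my questions. How high is the saddle point on the way from one structure to the other? Which number do I call the barrier, when one saddle point can be quoted in several kinds of energy? From which zero do I count it? Where does the step end up?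

I need a convention before I quote anything. Energies are given in electronic energy at ωB97M-V/def2-TZVP//B3LYP-D3(BJ)/def2-SVP in the gas phase, unless something else is named, and a barrier is counted from the reactant at its lowest located minimum. My starting number is a barrier in electronic energy above the reactant at its lowest located minimum at ωB97M-V/def2-TZVP//B3LYP-D3(BJ)/def2-SVP in the gas phase that comes to 23.1 kcal/mol.

Now I go through the kinds of energy, one at a time. Zero-point energy comes next, and I write down a barrier in electronic energy with zero-point energy above the reactant at its lowest located minimum at ωB97M-V/def2-TZVP//B3LYP-D3(BJ)/def2-SVP in the gas phase that comes to 21.8 kcal/mol. Enthalpy is my next stop, where the calculation has a barrier in enthalpy above the reactant at its lowest located minimum at ωB97M-V/def2-TZVP//B3LYP-D3(BJ)/def2-SVP in the gas phase that comes to 21.7 kcal/mol. Then free energy, and I note a barrier in free energy (harmonic, 1 atm) above the reactant at its lowest located minimum at ωB97M-V/def2-TZVP//B3LYP-D3(BJ)/def2-SVP in the gas phase that comes to 22.7 kcal/mol. Then the treatment of the low modes, which brings a barrier in free energy (low modes after Grimme, 1 atm) above the reactant at its lowest located minimum at ωB97M-V/def2-TZVP//B3LYP-D3(BJ)/def2-SVP in the gas phase that comes to 22.2 kcal/mol.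

The standard state remains. The standard state of a free energy is the reference pressure or concentration to which every species is referred, and for dissolved species it is a fixed concentration. Switching it on the harmonic free energy, I note a barrier in free energy (harmonic, 1 M) above the reactant at its lowest located minimum at ωB97M-V/def2-TZVP//B3LYP-D3(BJ)/def2-SVP in the gas phase that comes to 22.7 kcal/mol. Making the same switch with the low modes treated, I note a barrier in free energy (low modes after Grimme, 1 M) above the reactant at its lowest located minimum at ωB97M-V/def2-TZVP//B3LYP-D3(BJ)/def2-SVP in the gas phase that comes to 22.2 kcal/mol.

Now the zero. This is a single molecule, with one reactant and one path. Counting along that path itself, I have a barrier in electronic energy above the minimum at the reactant end of the path at ωB97M-V/def2-TZVP//B3LYP-D3(BJ)/def2-SVP in the gas phase that comes to 23.1 kcal/mol.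

That leaves the end of the path. The step has a reaction energy in electronic energy between the minima at the two ends of the path at B3LYP-D3(BJ)/def2-SVP in the gas phase that comes to -19.4 kcal/mol. It also has a reaction energy in electronic energy between the minima at the two ends of the path at ωB97M-V/def2-TZVP//B3LYP-D3(BJ)/def2-SVP in the gas phase that comes to -14.6 kcal/mol.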